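I start with what the forecaster could see. It could see the structures, the bonds that change, the level and the medium. It could see no number of the calculation.

Here is the step as drawn: `C1C[C:5](=[CH2:2])[C:4]1=[CH2:1].CCOC(=O)C[CH:9]=[O:7]>>CCOC(=O)C[C@H:9]1[CH2:1][C:4]2=[C:5](CC2)[CH2:2][O:7]1`. The step drawn here, read from left to right, is a hetero-Diels-Alder reaction of a diene with a heterodienophile. Partner A is `[CH2:1]=[C:4]1CC[C:5]1=[CH2:2]`, which bears C1, C2, C4 and C5, and partner B is `CCOC(=O)C[CH:9]=[O:7]`, which bears O7 and C9.

I read partner A first. A four-membered ring holds C4 and C5, which are bonded to each other. C4 bears the methylene end C1. C5 bears the methylene end C2. Now partner B. C9 is the aldehyde carbon, double-bonded to O7. One methylene separates C9 from the ester group.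

Now the bonds, one at a time. C1-C9 forms. C2-O7 forms. Those two close a six-membered ring through O7, C9, C1, C4, C5 and C2. C9-O7 drops to a single bond. C1-C4 and C5-C2 drop to single bonds. C4-C5 rises to a double bond. That is everything the drawing tells me, and I go on from there.

Now the forecast. The forecaster reasoned that the small ring locked the diene in its reactive arrangement. It reasoned that no conformational penalty would have to be paid. The forecaster thought that the inductive pull of the ester would make C9 somewhat more electrophilic than in a plain alkyl aldehyde. It judged that both features would trim the barrier of an uncatalysed addition of an aldehyde to a diene. The forecaster expected C1 to bond to the electrophilic C9 as the nucleophilic end of the diene. It expected C1-C9 to be the shorter forming bond. It expected C2-O7 to be the longer one. Two bonds at different stages should put the transition state roughly midway along the path. It expected a central structure, neither reactant-like nor product-like.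

Now I turn to the calculation. The setting, unless another is named: electronic energy, ωB97M-V/def2-TZVP//B3LYP-D3(BJ)/def2-SVP, the gas phase, with a barrier measured from the separated molecules. How high is the climb? I begin with a barrier that comes to 16.3 kcal/mol in electronic energy above the separated molecules at B3LYP-D3(BJ)/def2-SVP in the gas phase. The second figure is a barrier that comes to 22.7 kcal/mol in electronic energy above the separated molecules at ωB97M-V/def2-TZVP//B3LYP-D3(BJ)/def2-SVP in the gas phase. The blind forecast of 26.0 kcal/mol for the barrier in electronic energy above the separated molecules at ωB97M-V/def2-TZVP//B3LYP-D3(BJ)/def2-SVP in the gas phase proved 3.3 kcal/mol too high.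

Where does the step end? The whole step carries a -24.6 kcal/mol reaction energy in electronic energy between the separate, relaxed molecules of the two sides at ωB97M-V/def2-TZVP//B3LYP-D3(BJ)/def2-SVP in the gas phase.

What does the climb cost each partner? The bill starts with 26.8 kcal/mol of electronic energy to distort partner A into its transition-state shape at B3LYP-D3(BJ)/def2-SVP in the gas phase. The second entry is 17.7 kcal/mol of electronic energy to distort partner B into its transition-state shape at B3LYP-D3(BJ)/def2-SVP in the gas phase. Against these two stands an electronic interaction energy of -28.1 kcal/mol between the two distorted partners at the transition state at B3LYP-D3(BJ)/def2-SVP in the gas phase.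

The frontier orbitals come next. I note the HOMO of partner A at -6.2 eV at B3LYP-D3(BJ)/def2-SVP and the LUMO of partner B at -1.0 eV at B3LYP-D3(BJ)/def2-SVP. The gap from the HOMO of partner B to the LUMO of partner A at B3LYP-D3(BJ)/def2-SVP, 6.1 eV, is larger than the gap from the HOMO of partner A to the LUMO of partner B at B3LYP-D3(BJ)/def2-SVP, 5.2 eV.

Now the geometry of the saddle point. The carbon side comes first, and the optimised structure has a C1-C9 distance of 1.98 Å at the transition state. The forecast of 2.05 Å for C1-C9 proved 0.07 Å too long, which counts as a hit. Then the oxygen side. Here I find a C2-O7 distance of 2.05 Å. The forecast of 2.30 Å for C2-O7 proved 0.25 Å too long. For scale I look at the product end of the path, with a C1-C9 distance of 1.55 Å at the product end of the path and a C2-O7 distance of 1.42 Å.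

I need two more measures now. The charges are IAO charges and the bond orders are of Wiberg's kind, in the IAO basis, at B3LYP-D3(BJ)/def2-SVP. Which way does electron density travel? Partner A has given up 0.22 e of charge at the transition state, and partner B has taken up 0.22 e of charge at the transition state.

How far have the bonds come? The forming bonds carry a C1-C9 bond order of 0.52 at the transition state and a C2-O7 bond order of 0.36. C1-C9 has covered 53% of the way to its product bond order, and C2-O7 has covered 37% of the way to its product bond order. The two forming bonds have made 45% of their change in bond order on average. At the transition state, C1-C9 is further along than C2-O7. In the carbon frame I find a C4-C5 bond order of 1.36 at the transition state, a C1-C4 bond order of 1.35 and a C5-C2 bond order of 1.46. The old carbonyl stands at a C9-O7 bond order of 1.41. I add a synchronicity of 0.82 at the transition state. Along the path the bonds change in one stage.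

One question remains: where on the path does this structure sit? The blind forecast that the transition state would be central holds: this is a central transition state.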